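Question: how does the step `[O:3]=[CH2:5].C=[C:4]=[N:7][CH3:6]>>C=[C:4]([N:7]=[CH2:6])[CH2:5][OH:3]` run along its path, where does its transition state lie, and how high is its barrier?

Start from the structures as drawn. The first reactant, `[CH2:5]=[O:3]`, is a carbonyl compound in which C5 carries two hydrogens and a double bond to O3. The second, `C=[C:4]=[N:7][CH3:6]`, is a cumulene: C4 stands in the middle, doubly bonded on one side to a terminal methylene carbon and on the other side to N7. N7 carries a methyl group, whose carbon is C6, and H6 is one of the hydrogens of that methyl group. In the product `[CH2:6]=[N:7][C:4](=C)[CH2:5][OH:3]` the terminal methylene group is still doubly bonded to C4. C5-C4 forms and O3-H6 forms, while C6-H6 breaks. C4-N7 drops to a single bond, C6-N7 rises to a double bond, and C5-O3 drops to a single bond. The reacting atoms C4, N7, C6, H6, O3 and C5 close a ring of six atoms at the transition state.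

What would one expect from these structures alone? The forecaster judged the pairing of the two carbons to be electronically mismatched, and it reasoned that the hydrogen on a saturated carbon next to nitrogen would be only weakly activated. The forecaster thought that the carbonyl partner should be a sluggish one. From these points the forecaster concluded that the barrier should exceed that of a good reaction of this type, and it expected an energy release over the step to keep the barrier from climbing further. On the sequence, the forecaster expected the carbon-carbon bond to change before the oxygen-hydrogen bond. The forecaster reasoned that charge growing on oxygen would then pull the hydrogen across. The forecaster thought that this offset should not split the path into separate stages. It expected the energy release to put the transition state near the middle of the path.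

Now the path itself. Two conventions come before the numbers: energies are given in electronic energy at B3LYP-D3(BJ)/def2-SVP in the gas phase, unless something else is named, and a barrier is counted from the complex of the two partners; bond orders are Wiberg bond orders in the IAO basis.

Look at the three bonds that form or break, near the reactant end of the path: at 4% of the stretch of the path in which the bonds change the electronic energy at B3LYP-D3(BJ)/def2-SVP in the gas phase is 11.9 kcal/mol above the complex of the two partners, with C5-C4 at 2.42 Å (bond order 0.06), O3-H6 at 1.84 Å (0.05), C6-H6 at 1.10 Å (0.88).

Next comes the top of the profile. The calculation finds a 32.1 kcal/mol barrier in electronic energy above the complex of the two partners at B3LYP-D3(BJ)/def2-SVP in the gas phase. A single-point energy on the same geometries yields a 37.3 kcal/mol barrier in electronic energy above the complex of the two partners at ωB97M-V/def2-TZVP//B3LYP-D3(BJ)/def2-SVP in the gas phase. As to the height, the blind forecast of 36.0 kcal/mol for the barrier in electronic energy above the complex of the two partners at B3LYP-D3(BJ)/def2-SVP in the gas phase was 3.9 kcal/mol too high.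

Where on the path is this summit? The blind forecast that the transition state would be central holds: judged by how far the bond changes have come, the transition state is central.

Beyond the summit the same three bonds are the ones to watch, now on the product side: at 74% of the stretch of the path in which the bonds change the electronic energy at B3LYP-D3(BJ)/def2-SVP in the gas phase is 14.6 kcal/mol above the complex of the two partners, with C5-C4 at 1.86 Å (bond order 0.77), O3-H6 at 0.99 Å (0.75), C6-H6 at 1.67 Å (0.11).

Does the profile show any break on the way? The blind forecast that the path would run in one stage holds: the path runs in one stage.

There remains the sequence of the two forming bonds: the forecast that C5-C4 would change before O3-H6 along the path stays open: the calculation does not settle it.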